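The bonds that have to be made and broken are named from the carbon labels in the reaction `c1ccc([C:3]2=[CH:8][CH2:6]C[CH2:4]2)cc1>>c1ccc([C:3]2=[CH:4]C[CH:6]=[CH:8]2)cc1.[H][H]`, each hydrogen taking the number of the carbon it starts on: H4-H6 forms, while H4-C4 and C6-H6 break. The step drawn here, read from left to right, is a loss of dihydrogen from a five-membered ring (a 1,4-elimination across the ring). The reactant, `[CH:8]1=[C:3](c2ccccc2)[CH2:4]C[CH2:6]1`, is a cyclopentene with a phenyl group on one of its two alkene carbons. Its five-membered ring consists of C3, C8, C6, C4 and one unlabelled methylene carbon. C3 carries the phenyl group and no hydrogen, and it is double-bonded to C8, which bears one hydrogen. C6 is the ring neighbour of C8, and C4 is the ring neighbour of C3. Both are methylene carbons: C6 bears H6 and a second hydrogen, and C4 bears H4 and a second hydrogen. The unlabelled methylene carbon lies between C4 and C6, and none of its bonds changes. The two departing hydrogens therefore stand at the two ends of the four-carbon chain C4, C3, C8, C6, one at each end, and the double bond of the reactant lies in the middle of that chain. Along this chain, C3-C8 drops to a single bond, while C4-C3 and C8-C6 each rise to a double bond. The products are dihydrogen, `[H][H]`, and the cyclopentadiene `[CH:6]1=[CH:8][C:3](c2ccccc2)=[CH:4]C1`, whose new double bonds flank the C3-C8 single bond; C4 and C6 now bear one hydrogen each, and C3 keeps the phenyl group. Electronic energies in the gas phase, barriers from the reactant at its lowest located minimum; both levels on geometries from B3LYP-D3(BJ)/def2-SVP. This step's barrier is 61.0 kcal/mol at B3LYP-D3(BJ)/def2-SVP and 61.1 kcal/mol at B3LYP-D3(BJ)/def2-TZVP: it moves by +0.1 kcal/mol. Its class, 149 steps computed alike, has a median of +0.9 kcal/mol for that change, with eight of ten from +0.3 kcal/mol to +1.7 kcal/mol: this step lies under the lower end of that span. What to allow for on a next step of this class computed alike: 0.8 kcal/mol around the barrier at B3LYP-D3(BJ)/def2-SVP with the class's median added, as in eight of ten or more of these steps. For this step too the sum came within the allowance: 61.9 kcal/mol, 0.8 kcal/mol from its barrier at B3LYP-D3(BJ)/def2-TZVP.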